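What can be read off the drawing, before any number is allowed in? `C/[N:9]=[CH:8]/[O:3][CH:7]=O>>C[N:9]([CH:8]=[O:3])[CH:7]=O` is the reaction of the hydrogen member: C7, a carbonyl carbon, bears a hydrogen and sits on O3, O3 sits on C8, and C8 is double-bonded to N9, which bears a methyl group. The second member starts from `C/[N:9]=[CH:8]/[O:3][C:7](=O)CC#N`, and the one thing that differs is the group on C7: a cyanomethyl group stands where the hydrogen stood. The changed group sits directly on a reacting atom. In the same step N9-C7 forms and O3-C7 breaks, while C8-O3 rises to a double bond and C8-N9 drops to a single bond.

What should a change on C7 do? The forecaster reasoned that hydrogen would neither donate electron density into the carbonyl nor stand in the way of the incoming nitrogen. It reasoned that the cyanomethyl group would take up space around a carbon that would have to turn tetrahedral. The forecaster expected the cyano group to pull electron density through the methylene and win back part of that ground. The forecaster judged that pull too weak to outweigh the advantage of hydrogen. The hydrogen member should therefore have the lower barrier, and the forecaster expected the gap between the two members to be small.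

The level is ωB97M-V/def2-TZVP//B3LYP-D3(BJ)/def2-SVP in the gas phase and the energies are given in electronic energy, unless something else is named; a barrier is counted from the reactant at its lowest located minimum. On the order of the two members, the blind forecast that the hydrogen member would have the lower barrier does not hold: the barrier in electronic energy above the reactant at its lowest located minimum at ωB97M-V/def2-TZVP//B3LYP-D3(BJ)/def2-SVP in the gas phase for the hydrogen member, 23.8 kcal/mol, is higher than that for the cyanomethyl member, 19.5 kcal/mol. The size of the gap comes next: the blind forecast of 2.0 kcal/mol for the gap by which the hydrogen member would lie below the other, both barriers taken in electronic energy above the reactant at its lowest located minimum at ωB97M-V/def2-TZVP//B3LYP-D3(BJ)/def2-SVP in the gas phase, came out 6.3 kcal/mol too large. In the calculation, the barrier in electronic energy above the reactant at its lowest located minimum at ωB97M-V/def2-TZVP//B3LYP-D3(BJ)/def2-SVP in the gas phase of the cyanomethyl member lies 4.3 kcal/mol below that of the hydrogen member.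

A barrier is one number for a whole structure. What has to be known next is how the two bonds at C7 stand at each transition state. The bond orders are of Wiberg's kind, in the IAO basis, at B3LYP-D3(BJ)/def2-SVP. The inquiry begins with the bond that breaks: how long is it there? O3-C7 at the transition state of the cyanomethyl member, 1.70 Å, is shorter than that bond at the transition state of the hydrogen member, 1.74 Å. Is that one distance the whole answer? The bond that forms has to be set beside it: the hydrogen member shows lengths of 1.86 Å for N9-C7 and 1.74 Å for O3-C7 at the transition state of the hydrogen member, and the cyanomethyl member shows lengths of 1.85 Å for N9-C7 and 1.70 Å for O3-C7 at the transition state of the cyanomethyl member.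

How far, then, have the two bonds come, and how evenly? The two members are about the same in the N9-C7 distance, the mean share of their change in bond order that the two forming and breaking bonds have made and the synchronicity, all at the transition state. Where on the path does the saddle point stand? The transition state is central in both members. And where does the step end? The reaction energy in electronic energy between the separate, relaxed molecules of the two sides at ωB97M-V/def2-TZVP//B3LYP-D3(BJ)/def2-SVP in the gas phase for the hydrogen member, -20.7 kcal/mol, is lower than that for the cyanomethyl member, -18.3 kcal/mol.

A last check: how far does the effect on the barrier hang on the level of the energies? The barrier in electronic energy above the reactant at its lowest located minimum at B3LYP-D3(BJ)/def2-SVP in the gas phase for the cyanomethyl member, 19.1 kcal/mol, is lower than that for the hydrogen member, 22.8 kcal/mol.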